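Two oxygen substituents and a carbonyl group mark the reacting atoms of the reaction as drawn, `CO[C@H:9]1[CH:1]=[C:6](Oc2ccccc2)[C:5]1=O>>CO/[CH:9]=[CH:1]/[C:6](Oc1ccccc1)=[C:5]=O`. As drawn, from left to right, this step is an electrocyclic ring opening of a cyclobutenone to a vinylketene. The reactant is a four-membered carbocycle whose ring atoms are C9, C1, C6 and C5. C9 is its one saturated ring carbon and a stereocentre as drawn: it bears a methoxy group and a hydrogen, and it is bonded to C1 and to C5. C1 bears a hydrogen and is joined to C6 by the ring's double bond. C6 bears the phenoxy group, whose oxygen links it to an unsubstituted phenyl ring, and C6 is also bonded to C5. C5 is the carbonyl carbon of the ring, bonded to its oxygen, to C6 and to C9, and it bears no hydrogen. The bond to be cut, C5-C9, therefore joins the carbonyl carbon to the methoxy-bearing carbon. C5-C9 breaks, and it is the one bond lost in the step. The other three changes are changes of order along the path through C9, C1, C6 and C5. C1-C9 rises to a double bond, C6-C1 drops to a single bond, and C5-C6 rises to a double bond. The product is an open chain: C9 bears the methoxy group and a hydrogen on its new double bond to C1, with the methoxy group and C6 trans across it, C6 bears the phenoxy group, and C5 stands doubly bonded to both C6 and its oxygen. The geometries come from B3LYP-D3(BJ)/def2-SVP; the barriers, electronic energies in the gas phase, count from the reactant at its lowest located minimum. Between B3LYP-D3(BJ)/def2-SVP and B3LYP-D3(BJ)/def2-TZVP this step's barrier moves by -0.9 kcal/mol: from 23.0 kcal/mol to 22.1 kcal/mol. Over 578 steps of the class, computed alike, that change has a median of -1.3 kcal/mol; its middle eight tenths run from -2.1 kcal/mol to -0.7 kcal/mol: this step lies inside that span. A next step of this class computed alike: its barrier at B3LYP-D3(BJ)/def2-SVP plus the class's median, give or take 0.8 kcal/mol, is what to expect at B3LYP-D3(BJ)/def2-TZVP: it held in eight of ten or more of these steps. On this step itself 23.0 kcal/mol with the median added gives 21.7 kcal/mol, 0.4 kcal/mol from the 22.1 kcal/mol at B3LYP-D3(BJ)/def2-TZVP: within that allowance.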